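`[Rh+2:4]<-1<-2<-3<-4(<-[n:3]5c(C(C)C)nc(nc5-c5[cH:1]cc(Cl)s5)Nc5ccc(C(O)=O)cc5)([O:5]C(=[O:2])C)<-[cH]5[cH]1[cH]4[cH]2[cH-]53`

Next to the metal sit a triazine ring, held through N3, with an isopropyl group on one flanking carbon and a chlorothiophene on the other: `[Rh+2:4]<-1<-2<-3<-4(<-[n:3]5c(C(C)C)nc(nc5-c5[cH:1]cc(Cl)s5)Nc5ccc(C(O)=O)cc5)([O:5]C(=[O:2])C)<-[cH]5[cH]1[cH]4[cH]2[cH-]53>>[Rh+2:4]<-1<-2<-3<-45(<-[cH]6[cH]1[cH-]2[cH]4[cH]36)(<-[n:3]1c(-c2[c:1]5cc(Cl)s2)nc(nc1C(C)C)Nc1ccc(cc1)C(=O)O)<-[O:5]=C([OH:2])C`. The ligands of Rh4 at the start include cyclopentadienyl and acetate. The acetate holds the metal through O5, and O2 is its carbonyl oxygen. H1 sits on C1 of the thiophene, the carbon beside the ring junction, and the chlorine lies on the far side of that ring, next to sulfur. The remaining triazine carbon carries an amino link to a benzoic acid. It is not drawn, but at the start C1 is in contact with Rh4. In the drawing Rh4-C1 and H1-O2 form while C1-H1 breaks. The new link completes a five-membered ring of Rh4, N3, the two junction carbons and C1, and the acetate ends as acetic acid held through O5. What happens here is a metalation of an aromatic carbon by rhodium, with the proton passed to a bound carboxylate. The complex is a cation with one charge, taken without a counterion. Behind the geometries and energies stands a neural network potential named OrbMol v2.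

The forecaster, who had the structures, the kind of step and a remark on the starting form but no number, read the metal as a cationic, electron-poor centre whose unsubstituted cyclopentadienyl ring brought little crowding, and the free carbonyl oxygen O2 as a strong base well placed to reach H1. With much of the approach to C1 already paid for, the step looked mainly like a proton shift within the coordination sphere, which pointed to a low to moderate barrier. The C1 position seemed fairly acidic, helped by the distant chlorine and the electron-poor nitrogen ring, and this favoured a cleavage driven by proton transfer, with an early-to-middle saddle point. Against this, the isopropyl group beside N3 pressed on the metal's surroundings and the splayed exocyclic bonds of the thiophene strained the closing five-membered ring, which added a little cost. For the energy change, the forecaster weighed a strong Rh4-C1 bond and the turning of charge-dense acetate into neutral acetic acid against a weaker ligand and ring strain, and settled on a mildly downhill step. At the transition state, Rh4-C1 was pictured as already near its final length and C1-H1 as substantially stretched, with the hydrogen roughly midway to O2.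

The calculation traces the bonds of the step along its path. Rh4-C1 is 2.48 Å at the outset, 2.21 Å at the top and 2.02 Å at the finish, and for Rh4-C1 in the transition structure the guess came to 2.19 Å, 0.02 Å too short. At the outset C1-H1 is 1.08 Å, at the top 1.27 Å, and the guess for C1-H1 at the transition state, 1.35 Å, lay 0.08 Å too long. H1-O2 is 1.38 Å at the top and 0.98 Å at the finish. The angle C1-H1-O2 measures 168° at the top. Rh4-O5 moves from 2.03 Å through 2.06 Å at the top to 2.14 Å. Rh4-N3 runs from 2.08 Å through 2.11 Å at the top to 2.11 Å. At the top the angle O5-Rh4-C1 comes to 100°. The angle N3-Rh4-C1 passes from 78° at the top to 79° at the finish. OrbMol v2 was fitted to ωB97M-V/def2-TZVPD; a small network trained at that level on similar steps corrected the electronic energies. The electronic energies include no zero-point energy, while a hydrogen moves in this step. The start is the form with one carboxylate arm free, and the cost of getting there from the chelate is not counted. Barriers count from the starting form, as gas-phase electronic energy. The step has a barrier that comes to 4.8 kcal/mol. A single starting conformer stands behind the barrier. The guess for the barrier, 11.0 kcal/mol, came out 6.2 kcal/mol too high. The end lies 16.2 kcal/mol below the start. The guess for end minus start, -3.0 kcal/mol, turned out 13.2 kcal/mol too high.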